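Let us begin with what the forecaster has on the board and what it lacks. It has the drawn reactant `[H]/N=[C:8](/[C:7](=C)[C:1](C)=O)[NH2:3]`, the two drawn products `C[C:1](=O)[NH2:3]` and `C=[C:7]=[C:8]=N`, and the list of bonds that change. It has no geometry, no energy and no bond order.

We read the drawing ourselves. C7 carries a methylene group, the acetyl carbon C1 and the amidine carbon C8. C8 carries the imine nitrogen and the amino nitrogen N3. For the amide to leave, C1-N3 forms, C1-C7 breaks, and C8-N3 breaks. The reacting atoms C1, C7, C8 and N3 make a ring of four atoms at the transition state.

Now the forecaster's line of thought. The forecaster reasoned that a four-centre arrangement of this kind would be awkward in geometry and in its orbitals, so that the barrier should be high. It thought that the carbonyl carbon could accept the amino nitrogen and take on some tetrahedral character while its bond to C7 is still partly there. It expected the new bond to nitrogen to be far along at the saddle point, and it expected the bond between C1 and C7 to be substantially stretched there. The forecaster judged the cumulene fragment to be a poor product, so that the reaction should cost energy. It argued that such a cost would push the saddle point toward the products and would add to the barrier. With both breakings pictured as advanced, the forecaster concluded that the transition state would be late.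

We turn to the optimised saddle point and take the bonds one at a time. The new bond to nitrogen comes out as C1-N3 at 1.56 Å at the transition state, and it ends as C1-N3 at 1.38 Å at the product end of the path. The blind forecast of 1.80 Å for C1-N3 at the transition state was 0.24 Å too long. Next we look at the bond that ties the acetyl group to the carbon skeleton. It starts as C1-C7 at 1.52 Å at the reactant end of the path, and the saddle point has C1-C7 at 1.64 Å at the transition state. On this length, the forecast of 2.02 Å for C1-C7 was 0.38 Å too long. The third bond of the ring starts as C8-N3 at 1.38 Å at the reactant end of the path and is found as C8-N3 at 2.20 Å at the transition state. The vibration that carries the molecule over the top has a single imaginary frequency of 355i cm-1, and C8-N3 makes up 87% of the stretching of the three forming and breaking bonds in the imaginary mode.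

Lengths alone tell us where the atoms are; for the bonding we need another measure. A word on that measure: the charges are IAO charges and the bond orders are of Wiberg's kind, in the IAO basis, at B3LYP-D3(BJ)/def2-SVP. By that count, C1-N3 has made 68% of its change in bond order at the transition state, and C8-N3 has made 77% of its change in bond order. For the carbon-carbon bond, C1-C7 has made 26% of its change in bond order. The comparison of the two breaking bonds is this: the bond order of C8-N3 at the transition state, 0.27, is smaller than that of C1-C7, 0.73. As for the sequence over the whole path, along the path C1-C7 lags behind C1-N3, and the path runs in one stage. Across the ring, the three forming and breaking bonds have made 57% of their change in bond order on average at the transition state. Regarding the place of the saddle point on the path, the blind forecast that the transition state would be late does not hold: this is a central transition state.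

That leaves the energies, and we fix the convention before we write any down: unless something else is named, an energy here is an electronic energy at ωB97M-V/def2-TZVP on geometries from B3LYP-D3(BJ)/def2-SVP in the gas phase, and a barrier is counted from the minimum at the reactant end of the path. From end to end the calculation gives a reaction energy in electronic energy between the minima at the two ends of the path at ωB97M-V/def2-TZVP//B3LYP-D3(BJ)/def2-SVP in the gas phase that comes to 35.3 kcal/mol. For the climb itself we check two other functionals on the same structures. One of them yields a barrier of 74.9 kcal/mol in electronic energy above the minimum at the reactant end of the path at B3LYP-D3(BJ)/def2-SVP in the gas phase. Another yields a barrier of 77.3 kcal/mol in electronic energy above the minimum at the reactant end of the path at M06-2X/def2-TZVP//B3LYP-D3(BJ)/def2-SVP in the gas phase. The value we keep on the board is a barrier of 77.0 kcal/mol in electronic energy above the minimum at the reactant end of the path at ωB97M-V/def2-TZVP//B3LYP-D3(BJ)/def2-SVP in the gas phase. The blind forecast of 48.0 kcal/mol for the barrier in electronic energy above the minimum at the reactant end of the path at ωB97M-V/def2-TZVP//B3LYP-D3(BJ)/def2-SVP in the gas phase was 29.0 kcal/mol too low.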